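`C/[CH:7]=[N+:8](/C)[O-:9].FC(F)(F)[N:3]=[CH2:6]`

As drawn, methyl groups sit on C7 and on N8 of the nitrone `C/[CH:7]=[N+:8](/C)[O-:9]`, and a trifluoromethyl group sits on N3 of the imine `FC(F)(F)[N:3]=[CH2:6]`, whose C6 is a methylene end. The product side shows `C[C@H:7]1[N:8](C)[O:9][CH2:6][N:3]1C(F)(F)F`. The step drawn here, read from left to right, is a 1,3-dipolar cycloaddition of a nitrone to an imine. C7 bears one hydrogen and is joined to N8 by a double bond. N8 is also bonded to O9; N8 carries a formal positive charge and O9 a formal negative charge. The imine has a double bond between N3 and C6. On the product side stands one neutral molecule with a five-membered ring, made up of C7, N8, O9, C6 and N3. Two bonds are new: C7-N3 forms between the carbon of the nitrone and the nitrogen of the imine, and O9-C6 forms between the oxygen of the nitrone and the methylene carbon. C7-N8 drops to a single bond, and N3-C6 drops to a single bond. Both formal charges are gone from the product. C7 is drawn there as a stereocentre with a defined configuration. Electronic energies in the gas phase are used throughout; by reaction energy is meant the difference between the separate, relaxed molecules of the two sides; the geometries come from B3LYP-D3(BJ)/def2-SVP and stay the same at both levels. From B3LYP-D3(BJ)/def2-SVP to B3LYP-D3(BJ)/def2-TZVP this step's reaction energy goes from -28.3 kcal/mol to -19.2 kcal/mol: the reaction energy shifts by +9.1 kcal/mol. For this class (73 counted steps), the shift has its median at +7.7 kcal/mol; +6.9 kcal/mol to +9.6 kcal/mol holds eight of ten; among those counted, this step lies inside that span. Given a further step of the class, add 7.7 kcal/mol to the value at B3LYP-D3(BJ)/def2-SVP, and the result estimates that step's reaction energy at B3LYP-D3(BJ)/def2-TZVP; 1.9 kcal/mol is the margin, that span's farthest reach from its median; what the margin covers is the shift's spread among the counted steps, not the error of either level. For this step the rule yields -28.3 kcal/mol plus 7.7 kcal/mol, that is -20.6 kcal/mol, where B3LYP-D3(BJ)/def2-TZVP gives -19.2 kcal/mol, 1.4 kcal/mol away, inside the margin; taken over unchanged, the value at B3LYP-D3(BJ)/def2-SVP would lie 9.1 kcal/mol from the one at B3LYP-D3(BJ)/def2-TZVP. B3LYP-D3(BJ)/def2-TZVP puts this step's reaction energy too high: on the same geometries ωB97M-V/def2-TZVP gives -29.7 kcal/mol.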